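What happens to this bicyclic lactone when its bridge leaves, and how high is the barrier on the way?

Let us start with the drawing: `O=[C:4]1[C@@H:8]2[C:3](c3ccccc3)=[CH:6][C@H:9]([O:2]1)[C:5](CO)=[CH:1]2>>O=[C:4]=[O:2].OC[c:5]1[cH:9][cH:6][c:3](-c2ccccc2)[cH:8][cH:1]1`. C4 is the carbonyl carbon of the lactone, and it is bonded to the bridgehead C8. The ring oxygen O2 joins C4 to the other bridgehead, C9. C8 is bonded to C3, which carries the phenyl group and is double-bonded to C6, and C6 is bonded to C9. C9 is bonded to C5, which carries the hydroxymethyl group and is double-bonded to C1, and C1 is bonded to C8. The bonds that break are C8-C4 and C9-O2. What remains is a six-membered carbon ring carrying both groups.

As drawn, from left to right, this step is a retro-Diels-Alder loss of carbon dioxide from the bicyclic adduct of a 2-pyrone and an alkyne.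

From these structures alone, a forecaster could already reason about the path. The forecaster reasoned that both bonds would loosen in one stage, since a diradical or zwitterion at one bridgehead would lie higher in energy than the cyclic array. The forecaster expected C9-O2 to run ahead of C8-C4 because stretching C9-O2 would leave positive character on C9 that the phenyl ring could share through C6 and C3. Stretching C8-C4 would put charge on an acyl carbon, which should be less comfortable. The forecaster judged that the transition state would be early because the reaction should be strongly exothermic. The forecaster expected the phenyl group to help the carbon-oxygen cleavage along and to bear on the height of the barrier.

Now we can turn to the calculation. Barriers are counted from the minimum at the reactant end of the path; unless something else is named they are given in electronic energy, in the gas phase, at B3LYP-D3(BJ)/def2-SVP. The bond orders are of Wiberg's kind, in the IAO basis. Begin with C8-C4 and C9-O2: at 2% of the stretch of the path in which the bonds change the electronic energy at B3LYP-D3(BJ)/def2-SVP in the gas phase is 4.4 kcal/mol above the minimum at the reactant end of the path, with C8-C4 at 1.56 Å (bond order 0.88), C9-O2 at 1.58 Å (0.81).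

Where does the transition state lie? The transition state comes at 35% of the stretch of the path in which the bonds change. Look at C8-C4 and C9-O2 once more: at 35% of the stretch of the path in which the bonds change the electronic energy at B3LYP-D3(BJ)/def2-SVP in the gas phase is 14.1 kcal/mol above the minimum at the reactant end of the path, with C8-C4 at 1.72 Å (bond order 0.68), C9-O2 at 1.94 Å (0.44).

How high is that barrier? The calculation yields a 19.0 kcal/mol barrier in electronic energy above the minimum at the reactant end of the path at ωB97M-V/def2-TZVP//B3LYP-D3(BJ)/def2-SVP in the gas phase, and a 14.1 kcal/mol barrier in electronic energy above the minimum at the reactant end of the path at B3LYP-D3(BJ)/def2-SVP in the gas phase. The blind forecast of 27.0 kcal/mol for the barrier in electronic energy above the minimum at the reactant end of the path at B3LYP-D3(BJ)/def2-SVP in the gas phase came out 12.9 kcal/mol too high.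

On the place of the saddle point, the blind forecast that the transition state would be early holds: judged by how far the bond changes have come at the transition state, 38% on average (under 40% early, over 60% late), the transition state is early; the per cent of the stretch says where it lies on the way, which is another measure.

Do C8-C4 and C9-O2 change together or one after the other? The blind forecast that C9-O2 would change before C8-C4 along the path holds: along the path C8-C4 lags behind C9-O2. In numbers, C9-O2 is half changed at 34% of the stretch of the path in which the bonds change, and C8-C4 is half changed at 53% of that stretch. As for the shape of the path, the blind forecast that the path would run in one stage holds: along the path the bonds change in one stage.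

At 35% of the stretch of the path in which the bonds change the path is not yet at its end: the energy there lies 66.3 kcal/mol above the minimum at the product end of the path. For the whole step the calculation arrives at a reaction energy of -52.2 kcal/mol in electronic energy between the minima at the two ends of the path at B3LYP-D3(BJ)/def2-SVP in the gas phase.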